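Which bonds change when one molecule splits in two here: `C/[C:5]([CH:4]=O)=[C:9](\O)[C:6]#N>>C[C:5]#[C:9]O.N#[C:6][CH:4]=O`?

Let us take it slowly, beginning with what the drawing shows. The reactant `C/[C:5]([CH:4]=O)=[C:9](\O)[C:6]#N` is an alkene with all four of its positions filled. C5 carries a methyl group and the formyl carbon C4; C9 carries a hydroxyl group and the cyano carbon C6. As drawn, the methyl and hydroxyl groups stand on one side of the double bond, and C4 and C6 stand on the other. The steps classed with this one are steps that start from one molecule, taken from a public data set and computed anew; they share one pattern of bonds with it: a carbon-carbon bond forms, two carbon-carbon bonds break and a carbon-carbon double bond becomes a triple bond. For the class it counts which bonds change and which of them share an atom, nothing else in the molecule; no member has more than 10 non-hydrogen atoms.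

Now the labels for this step. The double bond of that pattern is C9-C5, and the bond that forms is C4-C6, between the formyl carbon and the cyano carbon. The two bonds that break are C9-C6, which ties the cyano carbon to the carbon with the hydroxyl group, and C5-C4, which ties the formyl carbon to the carbon with the methyl group. At the saddle point the reacting atoms C4, C5, C9 and C6 form a ring of four atoms. Two molecules result. C9-C5 rises to a triple bond in `C[C:5]#[C:9]O`, an alkyne with a hydroxyl group on C9 and a methyl group on C5. The new C4-C6 bond gives `N#[C:6][CH:4]=O`, formyl cyanide, in which C4 now bears the cyano group.

B3LYP-D3(BJ)/def2-SVP for energies, geometries and harmonic frequencies alike, an ideal gas at 298.15 K and 1 atm; in this class one molecule passes through the saddle point, and barriers count from the minimum at the reactant end of the path. Zero-point energy, thermal enthalpy and entropy all change on the way up; the first two changes, and minus the temperature times the third, make the electronic barrier a free energy of activation. This step's barrier is 96.0 kcal/mol in electronic energy and 93.1 kcal/mol in free energy: a correction of -2.9 kcal/mol. 52 of this class's steps give a median correction of -3.0 kcal/mol; their middle four fifths span -4.0 kcal/mol to -2.1 kcal/mol; the step told here lies inside that range. For a further step of the class: its electronic barrier less 3.0 kcal/mol, margin 1.0 kcal/mol: enough in at least four of five counted steps. Here: 96.0 kcal/mol less 3.0 kcal/mol leaves 93.0 kcal/mol, against 93.1 kcal/mol computed: 0.1 kcal/mol apart, inside the margin.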